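`C=[C:6](C[C:9](O)=[C:1]=[O:2])[OH:5]`

Hydroxyl groups sit on both reacting carbons, C6 and C9, of the step drawn as `C=[C:6](C[C:9](O)=[C:1]=[O:2])[OH:5]>>C=[C:6]1C[C:9]1(O)[C:1](=[O:2])[OH:5]`. In this step a carbon-carbon bond forms, a carbon-oxygen bond forms, a carbon-oxygen bond breaks and a carbon-carbon double bond becomes a single bond; the steps of its class, steps that start from one molecule, taken from a public data set and computed anew, all share this pattern of bonds between the same elements. Membership goes by the changing bonds and by which of them share an atom, not by what else the molecule bears; the largest member has 10 non-hydrogen atoms. The reactant is an open chain of five carbons, with an enol at one end and a ketene unit at the other. C6 is the inner carbon of the enol: it bears O5 as its hydroxyl oxygen and is doubly bonded to a terminal methylene group. C9 is the inner carbon of the ketene unit: beyond its hydroxyl group it is doubly bonded to C1, and C1 is doubly bonded to O2. C1 bears no further group. One methylene group stands between C6 and C9, and it is the sole link between the enol and the ketene unit. Across the step two bonds form and one breaks. C9-C6 forms across that methylene group. C6-O5 breaks, and O5, with its hydrogen, is taken up at C1, where O5-C1 forms. C9-C1 drops to a single bond. The product holds a new three-membered carbon ring of C6, C9 and the methylene carbon between them. C6 now bears an exocyclic methylene group and no oxygen; C9 bears its hydroxyl group and a carboxylic acid group, whose carbon is C1 and whose oxygens are O2 and O5. Gas phase, electronic energies, barriers from the minimum at the reactant end of the path; the geometries come from B3LYP-D3(BJ)/def2-SVP. At B3LYP/def2-SVP this step's barrier is 51.4 kcal/mol, at B3LYP-D3(BJ)/def2-SVP 50.9 kcal/mol: a move by -0.5 kcal/mol. The 125 steps of its class computed alike show -0.6 kcal/mol in the median for that change, eight of ten between -1.5 kcal/mol and +0.1 kcal/mol: this step lies inside that span. The class moves by -0.6 kcal/mol in the median, by less than its allowance; on a single step the median may help or not; the barrier at B3LYP-D3(BJ)/def2-SVP of a next step computed alike is estimated by its barrier at B3LYP/def2-SVP with the class's median added, give or take 0.9 kcal/mol: it held in eight of ten or more of these steps. This step's own barriers, 51.4 kcal/mol at B3LYP/def2-SVP and 50.9 kcal/mol at B3LYP-D3(BJ)/def2-SVP, differ by 0.5 kcal/mol; adding the median gives 50.8 kcal/mol and leaves 0.1 kcal/mol: within the allowance. This step belongs to the 125 steps counted.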